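`CO[C:3](=[CH2:6])[CH-:1][N+:5]#[C:9]c1ccc(C#N)cc1`

C3 carries a methoxy group and is joined by a double bond to C6, a methylene end. Its other neighbour, C1, bears one hydrogen and the formal negative charge. C1 is bonded to N5, which holds the formal positive charge, and N5 is triply bonded to C9. C9 carries a para-cyanophenyl group. The whole step, with these labels, is `CO[C:3](=[CH2:6])[CH-:1][N+:5]#[C:9]c1ccc(C#N)cc1>>CO[C:3]1=[CH:1][N:5]=[C:9](c2ccc(C#N)cc2)[CH2:6]1`.

The step drawn here, read from left to right, is a 1,5-electrocyclisation of a C-vinyl nitrile ylide.

What has to change in the drawing? C9-C6 forms, and a five-membered ring closes through C3, C1, N5, C9 and C6. In the drawn product C1-C3 rises to a double bond and C3-C6 drops to a single bond. C9-N5 is drawn as a double bond in the product, where the reactant has a triple bond. The formal charges of the reactant are gone from the product.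

How high is the climb to the saddle point of this ring closure? Does that height depend on where the count begins? Does it depend on the level at which the energy is taken?

The height needs a convention: unless something else is named, barriers are counted from the reactant at its lowest located minimum and given in electronic energy, in the gas phase, at ωB97M-V/def2-TZVP//B3LYP-D3(BJ)/def2-SVP. For the closure of the ring, the calculation finds a barrier of 10.8 kcal/mol above the reactant at its lowest located minimum, in electronic energy at ωB97M-V/def2-TZVP//B3LYP-D3(BJ)/def2-SVP in the gas phase.

What about the starting point? The reactant here is a single molecule, so the count involves one species at this end. The path has a minimum of its own at its reactant end, and that starting point gives a barrier of 10.8 kcal/mol above the minimum at the reactant end of the path, in electronic energy at ωB97M-V/def2-TZVP//B3LYP-D3(BJ)/def2-SVP in the gas phase.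

Now the level. What happens to the height when the structures stay as they are and the energy alone is taken anew? One set of structures, the saddle point and the minima on both sides as optimised at B3LYP-D3(BJ)/def2-SVP, gives a barrier in electronic energy above the reactant at its lowest located minimum in the gas phase of 12.0 kcal/mol at B3LYP-D3(BJ)/def2-SVP, 12.1 kcal/mol at M06-2X/6-31G(d), 11.9 kcal/mol at ωB97X-D/6-311+G(d,p), 12.4 kcal/mol at ωB97X-D/def2-TZVP and 10.8 kcal/mol at ωB97M-V/def2-TZVP.

How far does each of these levels stand from the level at which the geometries were optimised? Pair by pair, going from B3LYP-D3(BJ)/def2-SVP to M06-2X/6-31G(d)//B3LYP-D3(BJ)/def2-SVP, in electronic energy in the gas phase, moves the barrier, counted from the reactant at its lowest located minimum, by 0.1 kcal/mol: the two values count as about the same. Next, going from B3LYP-D3(BJ)/def2-SVP to ωB97X-D/6-311+G(d,p)//B3LYP-D3(BJ)/def2-SVP, in electronic energy in the gas phase, moves the barrier, counted from the reactant at its lowest located minimum, by 0.1 kcal/mol: the two values count as about the same. The third pair remains: going from B3LYP-D3(BJ)/def2-SVP to ωB97X-D/def2-TZVP//B3LYP-D3(BJ)/def2-SVP, in electronic energy in the gas phase, moves the barrier, counted from the reactant at its lowest located minimum, by 0.4 kcal/mol: the two values count as about the same.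

Where does the step lead, once the ring has closed? The closure has a reaction energy of -46.8 kcal/mol between the minima at the two ends of the path, in electronic energy at ωB97M-V/def2-TZVP//B3LYP-D3(BJ)/def2-SVP in the gas phase. The step also has a reaction energy of -40.9 kcal/mol between the minima at the two ends of the path, in electronic energy at B3LYP-D3(BJ)/def2-SVP in the gas phase.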